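The bonds to sort out in `COC(=O)[C@@:6]12[N:1]=[N:5][C@@H:4]([N:9]=[N:7]1)[C:8](C)=[C:11]2CO>>COC(=O)[c:6]1[n:1][n:5][cH:4][c:8](C)[c:11]1CO.[N:9]#[N:7]`: C6-N7 and N9-C4 have to break, and no bond has to be made between atoms that start apart. Reading the left side first: C6 carries the ester group, C4 carries a hydrogen, and these two bridgehead atoms are tied to each other by three bridges of two atoms each, N1 and N5, N7 and N9, C11 and C8. Each bridge is drawn with a double bond. C8 bears the methyl group and C11 the hydroxymethyl group. Any two bridges, with C6 and C4, make a six-membered ring. Cutting the two bonds frees the bridge of N7 and N9, which leaves as dinitrogen, and N7-N9 is drawn double on the left and triple on the right. The remaining atoms C6, N1, N5, C4, C8 and C11 stay as the six-membered ring of the product, each with the group it had.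

The step drawn here, read from left to right, is a retro-Diels-Alder loss of dinitrogen from the bicyclic adduct of an azine and an alkyne.

Open questions for later me: do C6-N7 and N9-C4 break in one motion, or does one give way ahead of the other? How high is the saddle point above the bicycle, and how much energy comes free over the whole step? How far do those two numbers differ from level to level?

The saddle point and the minima on both sides were optimised at B3LYP-D3(BJ)/def2-SVP, and every other level below is a single point on those geometries. For the numbers, what follows is electronic energy at B3LYP-D3(BJ)/def2-SVP in the gas phase wherever nothing else is named, with each barrier counted from the reactant at its lowest located minimum. To get out of the bicycle the reactant faces a 1.1 kcal/mol barrier in electronic energy above the reactant at its lowest located minimum at B3LYP-D3(BJ)/def2-SVP in the gas phase. The whole step comes with a reaction energy of -61.8 kcal/mol in electronic energy between the separate, relaxed molecules of the two sides at B3LYP-D3(BJ)/def2-SVP in the gas phase.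

The first single point keeps the basis set of the optimisation. The reactant now faces a 2.3 kcal/mol barrier in electronic energy above the reactant at its lowest located minimum at PBE0-D3(BJ)/def2-SVP//B3LYP-D3(BJ)/def2-SVP in the gas phase. The whole step there comes with a reaction energy of -54.2 kcal/mol in electronic energy between the separate, relaxed molecules of the two sides at PBE0-D3(BJ)/def2-SVP//B3LYP-D3(BJ)/def2-SVP in the gas phase. Set against B3LYP-D3(BJ)/def2-SVP, PBE0-D3(BJ)/def2-SVP//B3LYP-D3(BJ)/def2-SVP raises the barrier, counted from the reactant at its lowest located minimum, by 1.2 kcal/mol, both in electronic energy in the gas phase.

The second single point brings another functional and another basis set. The reactant now faces a 1.7 kcal/mol barrier in electronic energy above the reactant at its lowest located minimum at M06-2X/6-31G(d)//B3LYP-D3(BJ)/def2-SVP in the gas phase. The whole step there comes with a reaction energy of -61.6 kcal/mol in electronic energy between the separate, relaxed molecules of the two sides at M06-2X/6-31G(d)//B3LYP-D3(BJ)/def2-SVP in the gas phase. Set against B3LYP-D3(BJ)/def2-SVP, M06-2X/6-31G(d)//B3LYP-D3(BJ)/def2-SVP moves the barrier, counted from the reactant at its lowest located minimum, by 0.6 kcal/mol, which counts as about the same, both in electronic energy in the gas phase.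

The last single point again brings another functional and another basis set. The reactant now faces a 2.2 kcal/mol barrier in electronic energy above the reactant at its lowest located minimum at ωB97X-D/def2-TZVP//B3LYP-D3(BJ)/def2-SVP in the gas phase. The whole step there comes with a reaction energy of -65.4 kcal/mol in electronic energy between the separate, relaxed molecules of the two sides at ωB97X-D/def2-TZVP//B3LYP-D3(BJ)/def2-SVP in the gas phase. Set against B3LYP-D3(BJ)/def2-SVP, ωB97X-D/def2-TZVP//B3LYP-D3(BJ)/def2-SVP raises the barrier, counted from the reactant at its lowest located minimum, by 1.1 kcal/mol, both in electronic energy in the gas phase.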